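Which bonds change in this step, and what does it cost? Take the step as drawn: `[Rh+2:6]<-1<-2<-3<-4(<-[cH]5[cH]1[cH-]2[cH]4[cH]35)(<-[n:5]1c(-c2[cH:3]c3ccccc3o2)cc(-c2ccccc2)c(c1OC)C#N)[O:1]C(C)=[O:4]>>[Rh+2:6]<-1<-2<-3<-45(<-[O:1]=C([OH:4])C)(<-[cH]6[cH]1[cH-]4[cH]3[cH]62)<-[n:5]1c(cc(-c2ccccc2)c(c1OC)C#N)-c1oc2ccccc2[c:3]51` In the drawing Rh6-C3 and H3-O4 form while C3-H3 breaks. The change drawn is a metalation of an aromatic carbon by rhodium, with the proton passed to a bound carboxylate. An arrow in the drawing marks a ligand atom that lends electrons to the metal, and arrows from neighbouring carbons stand for one side-on hold. In the starting complex Rh6 carries cyclopentadienyl and acetate. The acetate sits on Rh6 through O1, and the pyridine ring holds the metal through N5; that ring carries methoxy, cyano and phenyl groups, with a benzofuran on the carbon beside N5. The drawing leaves it out, but at the start C3 is in contact with Rh6. After the step, C3 and N5 both sit on Rh6 in a five-membered ring, and acetic acid stays on the metal through O1. A neural network potential named OrbMol v2 yielded the energies and structures.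

The forecaster saw the drawing, the type of step and a note on the start, and no number. It judged the metal a cationic, electron-poor centre under a small, unsubstituted ring, with N5 anchoring the substrate and holding C3 against Rh6, so that much of the approach was already paid for. It saw O4 free to swing towards H3 through a six-membered arrangement, and an electron-rich benzofuran carbon open to attack by the cationic metal. Against that it weighed the cyano group weakening the pyridine donor, the methoxy group beside N5 adding slight strain, and the cost of twisting the two rings towards planarity, and it settled on a modest barrier. For the end of the step it reckoned that a strong Rh6-C3 bond and a chelate were gained while a charge-stabilising acetate-metal bond gave way to a neutral donor, which left only mild exothermicity. At the transition state it pictured Rh6-C3 nearly formed and only slightly longer than a finished bond, with C3-H3 clearly stretched and the hydrogen roughly midway but still nearer carbon.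

OrbMol v2 aims to copy ωB97M-V/def2-TZVPD, and a small network taught at this level on similar steps corrected the electronic energies. Zero-point energy is missing from the electronic energies, while a hydrogen moves in this step, and the whole is a cation with one charge, computed without a counterion. Barriers start from the starting form, in gas-phase electronic energy. The step has to cross a 9.0 kcal/mol barrier. The barrier rests on one starting conformer. The barrier is counted from the form with a free carboxylate arm, not from the chelate. For the barrier the forecast came to 10.0 kcal/mol, 1.0 kcal/mol too high. The step ends 8.9 kcal/mol below its start, and that leaves an activation barrier of 17.9 kcal/mol for the way back. On the end minus the start the forecaster gave -3.0 kcal/mol, which is 5.9 kcal/mol too high.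

Now follow the atoms. Rh6-C3 comes to 2.18 Å in the transition state, against 2.40 Å before the step and 2.02 Å after the step. On Rh6-C3 at the saddle the forecaster named 2.16 Å, which is 0.02 Å too short. C3-H3 is 1.08 Å before the step and 1.26 Å in the transition state. The forecast of 1.36 Å for C3-H3 at the saddle point was 0.10 Å too long. At the saddle point H3-O4 is 1.38 Å, after the step 0.98 Å, and the angle C3-H3-O4 is 174° at the saddle. At the saddle point Rh6-O1 stands at 2.08 Å; it is 2.04 Å before the step and 2.14 Å after the step. The angle O1-Rh6-C3 is 97° at the saddle point, and the angle N5-Rh6-C3 goes from 79° in the transition structure to 78° after the step. Before the step Rh6-N5 is 2.10 Å, at the transition state 2.11 Å, after the step 2.13 Å. One last note for you. This is one step of the cycle, from a complex treated as already formed.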